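Which bonds does the step `N#Cc1ccc([C@@H:4]2[CH2:3][C:9](=O)[O:2]2)cc1>>N#Cc1ccc([CH:4]=[CH2:3])cc1.O=[C:9]=[O:2]` change, and what stands on each of its sides? As drawn, from left to right, this step is a loss of carbon dioxide from a beta-lactone ([2+2] cycloreversion to an alkene). C3-C9 and C4-O2 break, C3-C4 rises to a double bond, and O2-C9 rises to a double bond. The drawing joins no two atoms that stand apart on the left. The reactant is a beta-lactone: a four-membered ring of three carbons and one oxygen, with an exocyclic carbonyl oxygen on one of the carbons. In it, C4 is a stereocentre: it bears one hydrogen and a benzene ring that carries a cyano group para to C4, and its ring neighbours are C3 and O2. C3 bears two hydrogens, and C9 is the carbonyl carbon. Two molecules stand on the right. The alkene is para-cyanostyrene, in which C3 is the methylene end and C4 is the alkene carbon attached to the benzene ring, and C4 is not a stereocentre on this side. The other molecule is carbon dioxide, in which C9 is doubly bonded to O2 and to the oxygen that was the carbonyl oxygen on the left. The energies are electronic, in the gas phase; only the level of the energy changes: the geometries are those of B3LYP-D3(BJ)/def2-SVP; reaction energies are differences between the separate, relaxed molecules of the two sides. The reaction energy of this step is -12.2 kcal/mol at M06-2X/def2-TZVP, -10.5 kcal/mol at ωB97M-V/def2-TZVP: the reaction energy shifts by +1.7 kcal/mol. Over 172 counted steps of this class, the shift has its median at +1.9 kcal/mol; +1.2 kcal/mol to +2.3 kcal/mol holds eight of ten; among those counted, this step lies inside that span. On a further step of the class, its reaction energy at M06-2X/def2-TZVP plus 1.9 kcal/mol stands for the one at ωB97M-V/def2-TZVP, usually to within 0.7 kcal/mol, as far as that span reaches from the median; what the margin covers is the shift's spread among the counted steps, not the error of either level. For this step the rule yields -12.2 kcal/mol plus 1.9 kcal/mol, that is -10.3 kcal/mol; the calculation at ωB97M-V/def2-TZVP has -10.5 kcal/mol, 0.2 kcal/mol away, inside the margin.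

How often such an estimate holds was counted on some computed cases of the class; for further cases it may hold less often.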